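Which bonds does this step make, and which does it change, when read from the structures alone? The nitrone `C1C[N+:6]([O-:8])=[CH:2]C1` is a five-membered ring with three methylene groups, and the atoms that take part are C2, N6 and O8. C2 carries one hydrogen and a double bond to N6, N6 carries the formal positive charge, and O8 on N6 carries the formal negative charge. The alkyne `N#CC[C:3]#[CH:7]` has a terminal carbon, C7, with one hydrogen, and an inner carbon, C3, which bears a methylene group with a cyano group on it. The product side holds one neutral bicyclic molecule, `N#CC[C:3]1=[CH:7][C@H:2]2CCC[N:6]2[O:8]1`.

The step drawn here, read from left to right, is a 1,3-dipolar cycloaddition of a nitrone to an alkyne.

Two bonds form: C2-C7 joins the nitrone carbon to the terminal alkyne carbon, and O8-C3 joins the oxygen to the alkyne carbon that bears the cyanomethyl group. C2-N6 drops to a single bond, and C7-C3 drops to a double bond. As drawn, no pair of atoms loses its bond altogether. The formal charges on N6 and O8 are gone on the product side. The new five-membered ring consists of O8, N6, C2, C7 and C3, and it shares the C2-N6 bond with the original ring. C2 is a new stereocentre, drawn with one configuration.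

Geometries, harmonic frequencies and energies are all computed at B3LYP-D3(BJ)/def2-SVP in the gas phase; a reaction energy here is the product side's energy less the reactant side's, taken between the separate, relaxed molecules of the two sides; the class is one in which two molecules become one; 298.15 K, every species an ideal gas at 1 atm. This step's reaction energy is -53.4 kcal/mol in electronic energy and -36.5 kcal/mol in free energy: a correction of +16.9 kcal/mol. By itself the entropy term is +14.0 kcal/mol: of two molecules' translation and rotation only one molecule's is left in the product; the rest of the correction, +2.9 kcal/mol, is zero-point energy and thermal enthalpy. For the 22,021 computed steps of whatever class in which two molecules become one, the largest with 28 non-hydrogen atoms, the median of the corrections is +18.1 kcal/mol and four in five fall between +16.1 kcal/mol and +19.7 kcal/mol; where no class is known, add 18.1 kcal/mol to the electronic reaction energy and keep a margin of 2.0 kcal/mol. That count is mostly of cycloadditions, though, and a whole class of any kind can lie outside its margin, often at about 15 kcal/mol. Counting this class alone, 422 steps give a median correction of +16.9 kcal/mol, four in five between +15.4 kcal/mol and +18.3 kcal/mol; this step's own correction lies inside that range. Knowing the class sharpens the estimate: add 16.9 kcal/mol to the electronic reaction energy of a further step to reach the one in free energy, margin 1.5 kcal/mol (how far that range reaches from its median); both margins are on the correction between the two kinds of energy, neither on the level's own error. For this step the coarser estimate is -35.3 kcal/mol, the computed value -36.5 kcal/mol: 1.2 kcal/mol away, inside the coarser rule's margin of 2.0 kcal/mol. With the class's median, -53.4 kcal/mol plus 16.9 kcal/mol, the estimate for this step, -36.5 kcal/mol, meets the computed value to the tenth; of the two the class's rule lands nearer.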